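`c1ccc2cc[cH:3][c:2](-[c:6]3[c:4]([S:7]CC(N4Cc5ccccc5CC4)=O)nnc[n:5]3)[c:1]2[cH:9]1`

The bond C6-C2 is the part that turns in `c1ccc2cc[cH:3][c:2](-[c:6]3[c:4]([S:7]CC(N4Cc5ccccc5CC4)=O)nnc[n:5]3)[c:1]2[cH:9]1`. The neural network potential OrbMol v2 produced both geometries and energies. This bond links carbon C6 of a triazine ring to carbon C2 of a naphthalene unit. Around the triazine ring, N5 stands beside C6, a pair of bonded nitrogens stands beside C4, and a carbon bearing hydrogen completes the ring between that pair and N5. The naphthalene unit has no substituent apart from the triazine ring, and the triazine ring carries only the naphthalene unit and a sulfur chain. From S7 the chain runs through a methylene group to a carbonyl carbon, and the amide nitrogen on that carbon belongs to a tetrahydroisoquinoline, in which a nitrogen ring is fused to a benzene ring. This chain hangs on the triazine side of the turning bond. Atom H9 sits on the carbon bonded to C1, within the neighbouring ring of the naphthalene unit. No bond forms or breaks: this is the passage of two linked aromatic rings through a common plane. Around C6-C2, N5 is bare, C4 bears a sulfur substituent, C3 bears a hydrogen and C1 belongs to a fused ring. Going through the plane brings C4 past C3 and N5 past C1. The passage with C4 facing C1 was not computed.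

The drawing leaves several matters open. How far do the ring planes stand apart at each stage of the motion, and how far does the torsion C4-C6-C2-C1 travel? Does the bond C6-C2 stretch during the passage, and does the angle at C6 give way? Which atoms meet on each side of the passage, and at what distance? What does the passage cost, and do its ends differ in energy, given that both carry the same drawing?

The geometry answers first. The twist of one ring against the other is about 70° in the form it leaves, 5° at the saddle point and about 65° in the form it reaches. At the transition state the torsion C4-C6-C2-C1 comes to -172°. C6-C2 is 1.49 Å in the form it leaves, 1.50 Å in the transition state and 1.48 Å in the form it reaches. The angle N5-C6-C2 reads 117° in the transition structure, against 119° in the form it leaves and 119° in the form it reaches. Where C4 passes C3, the nearest approach is S7···H3 at 2.21 Å. Where N5 passes C1, the nearest approach is N5···H9 at 2.08 Å.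

The energies come next. Gas-phase electronic energy is meant, counted from the first minimum, save where noted. The motion carries an 11.4 kcal/mol barrier in electronic energy. A single initial conformer stands behind the barrier. The same step carries a free energy barrier of 12.0 kcal/mol at 298 K (low modes after Grimme). End minus start is 0.1 kcal/mol in electronic energy, too little to call one the lower. In free energy at 298 K the end lies at 0.0 kcal/mol against the start. The potential imitates ωB97M-V/def2-TZVPD.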